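Look at what sits at the reacting atoms in `CC[C:1]#[N+:9][CH2-:4].CCOC(=O)[C:8]#[CH:3]>>CCOC(=O)[C:8]1=[CH:3][C:1](CC)=[N:9][CH2:4]1`. You find an ethyl group on C1, two hydrogens on C4, one hydrogen on C3 and an ethyl ester group on C8. The step drawn here, read from left to right, is a 1,3-dipolar cycloaddition of a nitrile ylide to an alkyne.

What are the molecules? On the left stands `CC[C:1]#[N+:9][CH2-:4]`, a chain running from C1 through N9 to C4, with a formal plus charge on N9 and a formal minus charge on C4. Beside it stands `CCOC(=O)[C:8]#[CH:3]`, whose two alkyne carbons are C3 and C8. And on the right? There you have `CCOC(=O)C1=CC(CC)=NC1`, a neutral molecule built on a five-membered ring with one nitrogen in it.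

Which bonds are new? C1-C3 forms and C4-C8 forms: two new carbon-carbon bonds, each joining one end of the ylide to one alkyne carbon. Which are gone? No bond is drawn as lost outright. C3-C8 is drawn triple on the left and double on the right, and the carbon-nitrogen triple bond of the ylide is drawn double in the ring. What has become of C4? It is a ring methylene, joined to N9 and C8, and neither it nor N9 bears a formal charge.

Electronic energies in the gas phase are used throughout; by reaction energy is meant the difference between the separate, relaxed molecules of the two sides; both levels are run on one set of geometries, from B3LYP-D3(BJ)/def2-SVP. At B3LYP/def2-SVP this step's reaction energy is -94.8 kcal/mol; at B3LYP-D3(BJ)/def2-SVP it is -100.8 kcal/mol; that is a shift of -6.0 kcal/mol. Over 296 counted steps of this class, the median shift is -7.3 kcal/mol and eight of ten fall between -9.4 kcal/mol and -5.8 kcal/mol; this step is among those counted and lies inside that span. As to a further step of the class, the reaction energy at B3LYP-D3(BJ)/def2-SVP is estimated as the one at B3LYP/def2-SVP less 7.3 kcal/mol, with a margin of 2.1 kcal/mol, as far as that span reaches from the median; the margin is on the shift between the two levels alone, not on how accurate either level is. Applied to this step, the rule turns -94.8 kcal/mol into -102.1 kcal/mol (less 7.3 kcal/mol), where B3LYP-D3(BJ)/def2-SVP gives -100.8 kcal/mol, a gap of 1.3 kcal/mol, inside the margin.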